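What could the forecaster see, and what was hidden from it? It had the drawn structures, the list of bonds that change, the level and the medium. It had no energy, no distance and no bond order. The reactant is `C[O:2][C:3](=O)/[C:4](N)=[N:9]/N` and the product is `C[O:2][N:9](N)[C:4](N)=[C:3]=O`. Anyone can read the change off these two drawings. The methoxy oxygen O2 sits on the ester carbon C3 at the start and on the nitrogen N9 at the end. O2-N9 forms and C3-O2 breaks. C4 lies between C3 and N9, so O2, C3, C4 and N9 close a ring of four atoms on the way across.

From that much the forecaster reasoned as follows. It reasoned that a strong carbon-oxygen bond would be given up for a weaker nitrogen-oxygen bond. The forecaster judged that the cumulated product should be costly to make, and that the amino group on C4 could not make up for this. The product was therefore expected to lie above the reactant, and the transition state was expected to be late. The forecaster pictured the oxygen bridging two atoms that are close neighbours, and it expected a ring with the two distances to oxygen not very different. The carbon-oxygen distance was expected to be the longer of the two. The barrier was expected to be high.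

What has to be known first? Where the oxygen stands at the saddle point. One reference is needed for each bond. The optimised reactant has a C3-O2 distance of 1.34 Å at the reactant end of the path, and the other end of the path has an O2-N9 distance of 1.47 Å at the product end of the path. Between these two ends the saddle point has to be a genuine one, and the frequency analysis finds a single imaginary frequency of 175i cm-1. How close has O2 come to the nitrogen there? The optimised saddle point shows an O2-N9 distance of 1.69 Å at the transition state. The forecast of 1.85 Å for O2-N9 was 0.16 Å too long. And how much has the oxygen let go of the carbon? In the same structure the calculation has a C3-O2 distance of 2.11 Å. On that second distance, the forecast of 1.95 Å for C3-O2 was 0.16 Å too short.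

Distances alone do not say how much bonding is left. A measure of bonding is needed, and its meaning must be fixed: by bond order is meant the Wiberg bond order in the IAO basis, by charge the IAO charge, at B3LYP-D3(BJ)/def2-SVP. The two bonds to oxygen come out with a bond order of 0.66 for O2-N9 at the transition state and a bond order of 0.18 for C3-O2. What of the carbon frame that carries them? There the analysis gives a bond order of 0.94 for C4-N9 and a bond order of 1.56 for C3-C4. Set against the two ends of the path, O2-N9 has covered 75% of the way to its product bond order, and C3-O2 has covered 86% of the way to its product bond order. Which motion carries the molecule over the top? Of the stretching of the two forming and breaking bonds in the imaginary mode, C3-O2 makes up 62%. Does charge shift on the nitrogen that takes up the oxygen? The analysis assigns a charge of -0.23 e on N9 at the reactant end of the path and a charge of 0.00 e on N9 at the transition state. For the pair of bonds as a whole, on average the two forming and breaking bonds stand at 80% of their change in bond order. As to the place of the saddle point along the path, the blind forecast that the transition state would be late holds: the saddle point is late.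

Only the energies remain, and here a sceptic asks what kind of energy is meant and from where it is counted. The convention is this: unless something else is named, an energy here is an electronic energy at ωB97M-V/def2-TZVP on geometries from B3LYP-D3(BJ)/def2-SVP in the gas phase, and a barrier is counted from the minimum at the reactant end of the path. How do the two ends of the path stand to each other? The computed path has a reaction energy in electronic energy between the minima at the two ends of the path at ωB97M-V/def2-TZVP//B3LYP-D3(BJ)/def2-SVP in the gas phase that comes to 78.9 kcal/mol. Does the height of the saddle point hang on the functional? Two other functionals can be asked on the same geometries. One returns a barrier in electronic energy above the minimum at the reactant end of the path at B3LYP-D3(BJ)/def2-SVP in the gas phase that comes to 83.3 kcal/mol. The other returns a barrier in electronic energy above the minimum at the reactant end of the path at M06-2X/def2-TZVP//B3LYP-D3(BJ)/def2-SVP in the gas phase that comes to 88.9 kcal/mol. The reference method yields a barrier in electronic energy above the minimum at the reactant end of the path at ωB97M-V/def2-TZVP//B3LYP-D3(BJ)/def2-SVP in the gas phase that comes to 85.1 kcal/mol. The blind forecast of 55.0 kcal/mol for the barrier in electronic energy above the minimum at the reactant end of the path at ωB97M-V/def2-TZVP//B3LYP-D3(BJ)/def2-SVP in the gas phase was 30.1 kcal/mol too low.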